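`COC(OC)/[C:4](=[N:2]\C)[O:9][c:8]1ccccc1>>COC(OC)[C:4]([N:2](C)[c:8]1ccccc1)=[O:9]`

`CCC/[C:4](=[N:2]\C)[O:9][c:8]1ccccc1>>CCC[C:4]([N:2](C)[c:8]1ccccc1)=[O:9]`

Each of the two reactions drawn here, read from left to right, is a Chapman rearrangement.

Common to both members: an aryl imidate core. C4 carries a double bond to N2 and a single bond to O9, N2 bears a methyl group, and O9 is joined through C8 to an unsubstituted phenyl ring. The bond changes are identical in the two reactions. C8-N2 forms and C8-O9 breaks, which hands the phenyl ring from oxygen to nitrogen within one molecule. In the same step, O9-C4 rises to a double bond and C4-N2 drops to a single bond. The methyl group stays on N2.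

One thing differs: the group on C4. In the dimethoxymethyl member, C4 carries a carbon holding one hydrogen and two methoxy groups. In the propyl member, it carries a straight chain of three carbons. Note the position: C4 is an end of neither C8-N2 nor C8-O9, but it is bonded directly to both N2 and O9, and its bonds to those two atoms are the ones that change order. The varied group therefore sits right next to the atoms that take on and give up C8.

The products are amides. O9 is now the carbonyl oxygen on C4, N2 carries the methyl group and the phenyl ring, and the dimethoxymethyl or propyl group remains on C4.

A barrier means, for both members, the height above the reactant at its lowest located minimum; the geometries come from B3LYP-D3(BJ)/def2-SVP for both levels; no lower barrier is named where the two lie within 1.0 kcal/mol; all barriers here are electronic energies in the gas phase.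

The dimethoxymethyl member's barrier stands at 41.9 kcal/mol and the propyl member's at 39.5 kcal/mol at B3LYP/def2-SVP: the two lie 2.4 kcal/mol apart, and the propyl member has the lower barrier.

The dimethoxymethyl member comes to a barrier of 41.1 kcal/mol at B3LYP-D3(BJ)/def2-SVP, the propyl member to one of 40.9 kcal/mol, a gap of 0.2 kcal/mol: too close to call.

Set against B3LYP/def2-SVP, B3LYP-D3(BJ)/def2-SVP moves the dimethoxymethyl member's barrier by -0.8 kcal/mol and the propyl member's by +1.4 kcal/mol; the propyl member's barrier less the dimethoxymethyl member's makes a gap of -2.4 kcal/mol before the change and of -0.2 kcal/mol after, a move of 2.2 kcal/mol.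

Taking the counted pairs of the class together, 178 pairs of 132 reactions, a gap moves by 0.2 kcal/mol in the median where a barrier moves by 0.2 kcal/mol (sizes alone), and by 0.8 kcal/mol or less in eight pairs of ten; of the 94 pairs whose gap is called at B3LYP/def2-SVP, the order is kept at B3LYP-D3(BJ)/def2-SVP by 86, turned round by none and too close to call for 8; the count holds this pair too.

As for a further pair of this class, take the gap at B3LYP/def2-SVP as the estimate of the gap at B3LYP-D3(BJ)/def2-SVP, usually to within 0.8 kcal/mol; a single barrier moves no further here than a gap: 0.2 kcal/mol in the median against 0.2 kcal/mol; how true either level is lies outside these numbers.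

With 2.2 kcal/mol, the move of this pair's gap lies beyond the 0.8 kcal/mol that eight of ten keep; the pair's order, called at B3LYP/def2-SVP, comes too close to call at B3LYP-D3(BJ)/def2-SVP.

How often such an estimate holds was counted on some computed cases of the class; for further cases it may hold less often.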